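The step is drawn as `c1c2c(ccc1C(C)C)n(c(c([c:6]2[O-:1])C(C)C)=O)CC(C)C.[CH2:3](C=C)[Br:4]>>c1c2c(cc(c1)C(C)C)[c:6]([O:1][CH2:3]C=C)c(C(C)C)c(=O)n2CC(C)C.[Br-:4]`. In the substrate the formal negative charge stands on O1, which is bonded to the ring carbon C6. One ring neighbour of C6 bears an isopropyl group, and the other is a ring-fusion carbon. In the allyl bromide, C3 bears Br4 and a vinyl group. Between the two sides of the drawing, O1-C3 forms and C3-Br4 breaks, and bromide stands apart as an anion among the products. The drawing shows an SN2 attack on an alkyl halide by an aryloxide. How high is the barrier of this step? Does one number describe it once the kind of energy changes? And from where is it counted? Throughout, the scale is gas-phase electronic energy, from the isolated molecules, where nothing else is named. Behind the geometries and energies stands OrbMol v2 (a neural network potential). The calculation assigns this step a 4.1 kcal/mol barrier, in electronic energy, above the separated molecules. The next kind of energy available for this saddle point is free energy, with its low modes treated after Grimme. That treatment places each vibration between an oscillator and a free rotor, closer to the rotor the softer the vibration. Computed in this way, the step has an 18.2 kcal/mol barrier, in free energy (1 atm, 298 K, Grimme's treatment of low modes), above the separate molecules. The barrier from the separated molecules goes up by 14.1 kcal/mol when free energy takes the place of electronic energy. The count also has a second possible zero. The two partners form a minimum on the reactant side, and this minimum is a reference of its own. For the same saddle point, the calculation then shows a 17.4 kcal/mol barrier, in electronic energy, above the partners' complex. From the complex of both partners the electronic barrier is 13.3 kcal/mol higher than from the separate molecules. The free-energy counterpart is a 17.5 kcal/mol barrier, in free energy, above the complex of the two partners. A single starting conformer lies behind the barrier. The potential mimics ωB97M-V/def2-TZVPD.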